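One group separates the two alkynes: the quaternary carbon beside the triple bond carries a trimethylsilyl group in one member and a trifluoroacetyl group in the other. The trimethylsilyl member starts from `CC(C)([Si](C)(C)C)[C:2]#[CH:3]`, the trifluoroacetyl member from `CC(C)(C(=O)C(F)(F)F)[C:2]#[CH:3]`, and both meet the same partner, `O=[C:5]=[C:7](Cl)Cl`. The reaction of the trimethylsilyl member, drawn with its labels, is `O=[C:5]=[C:7](Cl)Cl.CC(C)([Si](C)(C)C)[C:2]#[CH:3]>>CC(C)([Si](C)(C)C)[C:2]1=[CH:3][C:5](=O)[C:7]1(Cl)Cl`. In each member, two bonds form: C7-C2 joins the carbon bearing the two chlorines to the substituted alkyne carbon, and C5-C3 joins the central carbon of the partner to the terminal alkyne carbon. C7-C5 drops to a single bond, and C3-C2 ends as a double bond in the product. Each product contains a four-membered ring. The varied group stands on none of the atoms that gain a bond: it is attached to the quaternary carbon bonded to C2, two bonds away from that reacting atom.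

Two questions are open. What does a change at this distance do to the barrier? And what does it do to each of the new bonds at the transition state?

For the energies, the level is ωB97M-V/def2-TZVP//B3LYP-D3(BJ)/def2-SVP in the gas phase, the energies are given in electronic energy and a barrier is counted from the separated molecules, unless something else is named. In the calculation, from the trimethylsilyl member to the trifluoroacetyl member the barrier in electronic energy above the separated molecules at ωB97M-V/def2-TZVP//B3LYP-D3(BJ)/def2-SVP in the gas phase goes up by 6.1 kcal/mol, from 8.9 kcal/mol to 15.0 kcal/mol.

Now the transition states, where the bond orders are of Wiberg's kind, in the IAO basis, at B3LYP-D3(BJ)/def2-SVP. The quaternary carbon bearing the varied group is bonded to C2. The bond to examine next is therefore C7-C2. The share of its change in bond order that C7-C2 has made at the transition state of the trimethylsilyl member, 5%, and that at the transition state of the trifluoroacetyl member, 9%, are about the same. Then comes the bond at the terminal alkyne carbon, C5-C3. The share of its change in bond order that C5-C3 has made at the transition state of the trifluoroacetyl member, 46%, is larger than that at the transition state of the trimethylsilyl member, 38%. What of the two new bonds as a pair? The mean share of their change in bond order that the two forming bonds have made at the transition state of the trifluoroacetyl member, 28%, is larger than that at the transition state of the trimethylsilyl member, 22%.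

Which bond has come further within each structure? C5-C3 is further along than C7-C2 at the transition state of the trimethylsilyl member, and at the transition state of the trifluoroacetyl member, C5-C3 is further along than C7-C2. How evenly do the two bonds change? The synchronicity at the transition state of the trifluoroacetyl member, 0.34, is larger than that at the transition state of the trimethylsilyl member, 0.23. And where on the path do the two saddle points stand? In the calculation, the transition state is early in both members.

Where does each path end? For the two products, the reaction energy in electronic energy between the separate, relaxed molecules of the two sides at ωB97M-V/def2-TZVP//B3LYP-D3(BJ)/def2-SVP in the gas phase for the trimethylsilyl member, -57.5 kcal/mol, and that for the trifluoroacetyl member, -56.5 kcal/mol, are about the same.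

One further pair of barriers closes the comparison: the barrier in electronic energy above the separated molecules at B3LYP-D3(BJ)/def2-SVP in the gas phase for the trimethylsilyl member, 3.5 kcal/mol, is lower than that for the trifluoroacetyl member, 8.2 kcal/mol.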